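`Br[C:9]#[N+:2][O-:6].O=[N+]([O-])/[CH:8]=[CH:1]/C1CC1`

One partner is built around a chain of three atoms: C9 carries a bromine atom and is joined by a triple bond to N2, which bears a formal positive charge, and N2 is joined by a single bond to O6, which bears a formal negative charge. The other partner holds the carbon-carbon double bond C1-C8, with a nitro group on C8 and a cyclopropyl group on C1, the two groups drawn trans across it, and one hydrogen on each of the two carbons. The reaction as drawn is `Br[C:9]#[N+:2][O-:6].O=[N+]([O-])/[CH:8]=[CH:1]/C1CC1>>O=[N+]([O-])[C@H:8]1[O:6][N:2]=[C:9](Br)[C@@H:1]1C1CC1`.

Reading the two sides against each other, C9 becomes bonded to C1 and O6 becomes bonded to C8. Two bonds form, then, C9-C1 and O6-C8, and each joins an end of the chain of three atoms to one carbon of the double bond. C1-C8 drops to a single bond and C9-N2 drops to a double bond, while O6-N2 is drawn as a single bond on both sides. N2 and O6 carry no formal charge in the product. Its ring has five atoms, running O6, N2, C9, C1, C8 and back to O6.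

The bromine atom stays on C9, the cyclopropyl group stays on C1 next to it, and the nitro group stays on C8, which is now bonded to the ring oxygen O6. The orientation of the addition can thus be read directly: the carbon with the cyclopropyl group meets the carbon with the bromine, and the carbon with the nitro group meets the oxygen. C1 and C8 each carry four different groups in the product, and both are drawn with a defined configuration.

At the saddle point of this step the reacting atoms form a ring of five atoms. The drawn structures name the bonds that change; how high the barrier to that change stands, they leave open.

No structure was relaxed in a solvent: each number there rests on single points at the gas-phase geometries and is set against the gas phase; energies are electronic, at B3LYP-D3(BJ)/def2-SVP, the barrier counted from the complex of the two partners; 0.5 kcal/mol or less counts as about the same. For this ring closure the calculation finds a barrier of 12.7 kcal/mol in the gas phase. Acetonitrile raises the barrier by 1.0 kcal/mol in the conductor-like model and raises it by 0.6 kcal/mol in SMD. Toluene raises the barrier by 0.5 kcal/mol in the conductor-like model and raises it by 0.6 kcal/mol in SMD: the first counts as about the same as in the gas phase. Acetonitrile and toluene leave the barrier about where the other does, 0.5 kcal/mol apart, both in the conductor-like model. Charges are IAO charges. The labelled atoms are C9, N2 and O6 of the bromine-bearing partner and C1 and C8 of the double bond; at them C9-C1 and O6-C8 form, C1-C8 drops to a single bond and C9-N2 drops to a double bond. At the transition state the labelled atoms bear 0.25 e less charge, signs aside, than at the reactant end of the path. Take 100 steps computed alike whose labelled atoms bear over 0.10 e less charge, signs aside, at the transition state: acetonitrile in the conductor-like model lowers the barrier in 31 of them, leaves it about the same in 35 and raises it in 34; this step is among the 34 with the higher barrier; in SMD acetonitrile raises this step's barrier.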